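`[BH3-:7][NH3+:8].C1COC([C:3](C2CC2)=[O:1])O1>>[BH2:7][NH2:8].C1COC([C@@H:3](C2CC2)[OH:1])O1`

`[BH3-:7][NH3+:8].C1CC1[C:3](C1CC1)=[O:1]>>[BH2:7][NH2:8].C1CC1[CH:3](C1CC1)[OH:1]`

One class holds both reactions shown: taken from left to right as drawn, either one is a transfer of two hydrogens from an amine borane to a carbonyl group.

Same in both reactions: the left-hand side holds the amine borane, with H7 on B7 and H8 on N8, and a ketone whose carbonyl carbon C3 carries a cyclopropyl ring and is double-bonded to O1. The right-hand side holds the boron-nitrogen partner, now without H7 and H8, and a secondary alcohol with its hydroxyl group on C3. Formal charges: the left-hand partner has minus on B7 and plus on N8, the right-hand one has none. New on the right-hand side: H8-O1 and H7-C3. Gone from the left-hand side: H8-N8 and B7-H7. C3-O1 drops to a single bond.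

Now the one changed group. It is the second substituent on C3, so it sits directly on an atom whose bonds change, on both sides of the arrow. In the 1,3-dioxolan-2-yl member it is a five-membered ring with two oxygens, joined to C3 through the ring carbon between them. Those oxygens stand two bonds from C3. In the cyclopropyl member it is a second cyclopropyl ring, joined to C3 through one ring carbon.

Structures are not part of the comparison: reactants and products are the gas-phase ones in both media; a difference of 1.0 kcal/mol or less is too close to call; above that, the lower reaction energy is the more negative or less positive one; a reaction energy is, for both members, the difference between the separate, relaxed molecules of the two sides, left-hand side subtracted from right-hand side; the reaction energies compared are electronic ones, from the single level B3LYP-D3(BJ)/def2-SVP.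

The reaction energies in the gas phase are -21.4 kcal/mol (the 1,3-dioxolan-2-yl member) and -11.2 kcal/mol (the cyclopropyl member): the 1,3-dioxolan-2-yl member is lower in reaction energy by 10.2 kcal/mol.

For the reaction energy in a conductor-like polarizable continuum model of acetonitrile the calculation returns -9.2 kcal/mol for the 1,3-dioxolan-2-yl member and -0.6 kcal/mol for the cyclopropyl member; the difference comes to 8.6 kcal/mol, and the lower value belongs to the 1,3-dioxolan-2-yl member.

The difference, the cyclopropyl member's reaction energy less the 1,3-dioxolan-2-yl member's, is what a formal exchange would cost or give: the cyclopropyl member's reaction forwards together with the 1,3-dioxolan-2-yl member's backwards.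

On going from the gas phase to the conductor-like model of acetonitrile the reaction energy of the 1,3-dioxolan-2-yl member shifts by +12.2 kcal/mol, the one of the cyclopropyl member by +10.6 kcal/mol; that takes the difference from +10.2 kcal/mol to +8.6 kcal/mol: a change of 1.6 kcal/mol.

For 271 pairs from 249 reactions of the class, the median sizes are 10.4 kcal/mol for the shift of a reaction energy and 0.6 kcal/mol for the change of a difference; in eight pairs out of ten the change stays at 1.3 kcal/mol or less; a lower member is named in the gas phase in 198 pairs; in the conductor-like model of acetonitrile that member stays lower in 183, gives way in 1, and the call is too close in 14; that count includes this pair.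

For one more pair from the class, take the difference in the conductor-like model of acetonitrile to be its value in the gas phase: within 1.3 kcal/mol of that value eight times out of ten; the lower member stays the lower in 183 of 198 pairs that can be ranked; the 0.6 kcal/mol of a difference compares with 10.4 kcal/mol for a reaction energy on its own: at least double; what is measured is the change of medium, not the error of the continuum model.

This pair: a change of 1.6 kcal/mol in the difference, outside the 1.3 kcal/mol that covers eight pairs in ten; and the 1,3-dioxolan-2-yl member keeps the lower reaction energy from the gas phase to the conductor-like model of acetonitrile.

How often such an estimate holds was counted on some computed cases of the class; for further cases it may hold less often.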